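A: On seeing `CC1(C=O)CC1` beside `COC=C1CC1`, the forecaster thought of a methyl group handed from the ring carbon to the carbonyl oxygen.

B: Give me the bookkeeping on the drawn structures.

A: The labelled reaction is `C1C[C:9]1([CH:7]=[O:2])[CH3:4]>>C1C[C:9]1=[CH:7][O:2][CH3:4]`. C4-C9 breaks and C4-O2 forms. C9-C7 rises to a double bond, and C7-O2 drops to a single bond. The reacting atoms C4, C9, C7 and O2 make a ring of four at the transition state.

B: How did the forecaster get from there to a barrier?

A: The forecaster reasoned that such a shift of a carbon group is electronically unfavourable, so that the methyl carbon should be largely detached from both of its partners. It expected steps of this kind to cost a great deal. The forecaster argued that giving up the carbonyl double bond for a double bond on the three-membered ring should place the product well above the reactant, and that this should push the barrier up further. It thought that planar character at the ring carbon would bring scant stabilisation. It also expected a pure functional to take a bit off the barrier.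

B: And the geometry?

A: The forecaster pictured both partial bonds as long in the four-membered arrangement. It expected the breaking bond to be strongly stretched because the product should lie above the reactant. The bond to oxygen should be the shorter of the two, in the forecaster's view. The forecaster judged the transition state to be late, since it expected the old bond to be largely gone and the new one to be further on than a symmetric picture would give.

The energies at B97-D3/def2-mSVP are electronic energies in the gas phase, each side as the set optimised it: the energies and the saddle point come from the data set of Grambow, Pattanaik and Green, which checked that the motion of the imaginary mode fits the bonds that change and reports no path followed down from the saddle point. Ours, at B3LYP-D3(BJ)/def2-SVP on the set's geometries, are the bond orders (Wiberg, IAO basis), the IAO charges and any energy named at that level.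

B: Geometry before energy, then. What of the new bond?

A: The optimised saddle point has a C4-O2 distance of 2.11 Å at the transition state, set against a C4-O2 distance of 1.43 Å in the product. On that distance, the blind forecast of 2.00 Å for C4-O2 at the transition state was 0.11 Å too short, which counts as a hit.

B: The old bond?

A: The reactant shows a C4-C9 distance of 1.52 Å in the reactant, and the saddle point shows a C4-C9 distance of 2.45 Å at the transition state. The forecast of 2.25 Å for C4-C9 was 0.20 Å too short.

B: What do the energies look like?

A: The step comes with a reaction energy of 31.6 kcal/mol. For the way back there is a 60.6 kcal/mol reverse barrier above the product. In the forward direction the calculation finds a barrier above the reactant that comes to 92.2 kcal/mol. As for this height, the blind forecast of 92.0 kcal/mol for the barrier was 0.2 kcal/mol too low, which counts as a hit.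

B: How far has each bond come in bond order?

A: The Wiberg analysis assigns a bond order of 0.40 for C4-O2 at the transition state and a bond order of 0.41 for C4-C9. In shares, C4-O2 stands at 41% of its change in bond order, and C4-C9 stands at 60% of its change in bond order. On average the two forming and breaking bonds stand at 50% of their change in bond order.

B: Where does that place the saddle point?

A: Regarding its position, the blind forecast that the transition state would be late does not hold: the transition state is central.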